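I start with what is drawn. One molecule is `C[Si](C)(C)[CH:6]=[N+:4]=[N-:3]`. C6 carries a trimethylsilyl group and one hydrogen, and it is bonded to N4, which is bonded to the terminal N3. N4 is drawn with a positive formal charge, N3 with a negative one. The other molecule is `C[C:2]#[C:9]Br`. C2 carries a methyl group, C9 carries the bromine, and a triple bond joins them.

Now the product, `C[Si](C)(C)[C@H:6]1[N:4]=[N:3][C:9](Br)=[C:2]1C`. I read it atom by atom. C6 is bonded to C2. N3 is bonded to C9. So two bonds form: C6-C2 forms and N3-C9 forms. The silyl-bearing carbon ends up next to the methyl-bearing carbon, and the bromine sits on the carbon next to nitrogen. C6-N4 drops to a single bond. C2-C9 drops to a double bond. The formal charges are gone in the product. At the saddle point the reacting atoms form a ring of five atoms: C6, N4, N3, C9, C2.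

The geometries come next. The saddle point and the minima on both sides were optimised at B3LYP-D3(BJ)/def2-SVP in the gas phase. Each other level enters as a single point on those same structures.

What is open? How high is the barrier at the level of the geometries? What does each of the two other levels give for it? What reaction energy goes with each? By how much does each of the other levels differ from the geometry's own?

I fix the convention before any energy: what follows is electronic energy at B3LYP-D3(BJ)/def2-SVP in the gas phase wherever nothing else is named, with each barrier counted from the separated molecules.

Barriers come before anything else. For this ring closure, on the geometries optimised at B3LYP-D3(BJ)/def2-SVP, the saddle point's and those of the minima on both sides, the barrier in electronic energy above the separated molecules in the gas phase comes to 15.7 kcal/mol at B3LYP-D3(BJ)/def2-SVP, 18.0 kcal/mol at M06-2X/6-31G(d) and 21.9 kcal/mol at M06-2X/def2-TZVP.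

Next, the reaction energies, in the same order of levels. Going from the two molecules to the ring product, the calculation finds a -59.1 kcal/mol reaction energy in electronic energy between the separate, relaxed molecules of the two sides at B3LYP-D3(BJ)/def2-SVP in the gas phase. The second level yields a -64.0 kcal/mol reaction energy in electronic energy between the separate, relaxed molecules of the two sides at M06-2X/6-31G(d)//B3LYP-D3(BJ)/def2-SVP in the gas phase. The third level yields a -55.2 kcal/mol reaction energy in electronic energy between the separate, relaxed molecules of the two sides at M06-2X/def2-TZVP//B3LYP-D3(BJ)/def2-SVP in the gas phase.

Now the shifts of the barrier, same order again. Set against B3LYP-D3(BJ)/def2-SVP, M06-2X/6-31G(d)//B3LYP-D3(BJ)/def2-SVP raises the barrier, counted from the separated molecules, by 2.3 kcal/mol, both in electronic energy in the gas phase. Set against B3LYP-D3(BJ)/def2-SVP, M06-2X/def2-TZVP//B3LYP-D3(BJ)/def2-SVP raises the barrier, counted from the separated molecules, by 6.2 kcal/mol, both in electronic energy in the gas phase.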